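Begin at the reactant end of the path, where every atom stands as drawn. Here is the step, with the reacting atoms labelled: `CCC[N@H+:7](C)[BH3-:3].O=[C:2]=[O:5]>>CCC[N:7](C)[BH2:3].O=[CH:2][OH:5]`. The step drawn here, read from left to right, is a transfer of two hydrogens from an amine borane to carbon dioxide.

Read the left side with me. You have two molecules. In the first, N7 carries a methyl group, a propyl chain and the hydrogen H7, and it is bonded to B3. B3 carries H3 and two further hydrogens that stay on it throughout. As drawn, N7 bears a formal positive charge and B3 a formal negative charge, and the molecule as a whole is neutral. The second molecule is carbon dioxide, with C2 in the centre and O5 as one of its two oxygens.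

Now read the right side. N7 and B3 are still bonded to each other, and both now stand uncharged as drawn. C2 now carries the former H3, and O5 now carries the former H7. So two bonds form, H7-O5 and H3-C2, and two break, H7-N7 and B3-H3. C2-O5 drops to a single bond.

You need the terms of the numbers next. The level is B3LYP-D3(BJ)/def2-SVP in the gas phase, the energies are given in electronic energy and a barrier is counted from the complex of the two partners, unless something else is named. Here, by bond order is meant the Wiberg bond order in the IAO basis, by charge the IAO charge.

Now walk along the path, and keep your eye on H7, H3 and the atoms they are bonded to. How long are H7-O5, H3-C2, H7-N7 and B3-H3 near the start of the stretch in which they change? Once 1% of the stretch of the path in which the bonds change lies behind, the electronic energy at B3LYP-D3(BJ)/def2-SVP in the gas phase has come to 8.1 kcal/mol above the complex of the two partners; H7-O5 measures 1.70 Å (bond order 0.08), H3-C2 measures 2.07 Å (0.04), H7-N7 measures 1.02 Å (0.81), B3-H3 measures 1.22 Å (0.93).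

Next comes the saddle point of the path. Where does the transition state lie? 48% of the stretch of the path in which the bonds change lies before the transition state. How high does it stand? The climb comes out as a barrier of 24.1 kcal/mol at B3LYP-D3(BJ)/def2-SVP in the gas phase, in electronic energy, above the complex of the two partners. Beside it stands a barrier of 29.7 kcal/mol at ωB97M-V/def2-TZVP//B3LYP-D3(BJ)/def2-SVP in the gas phase, in electronic energy, above the complex of the two partners.

Now you want the position of the saddle point judged by the bonds. How far have the bond changes come there? Judged by how far the bond changes have come at the transition state, 59% on average (under 40% early, over 60% late), the transition state is central; the per cent of the stretch says where it lies on the way, which is another measure. The path has a single stage.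

Return to the four labelled bonds. Where do H7-O5, H3-C2, H7-N7 and B3-H3 stand next? Once 50% of the stretch of the path in which the bonds change lies behind, the electronic energy at B3LYP-D3(BJ)/def2-SVP in the gas phase has come to 23.4 kcal/mol above the complex of the two partners; H7-O5 measures 1.14 Å (bond order 0.51), H3-C2 measures 1.20 Å (0.66), H7-N7 measures 1.35 Å (0.35), B3-H3 measures 1.58 Å (0.26). The point at 50% of that stretch is not the path's end: its energy stands 18.4 kcal/mol above the minimum at the product end of the path. For the whole step, the calculation finds a 5.0 kcal/mol reaction energy at B3LYP-D3(BJ)/def2-SVP in the gas phase, in electronic energy, between the minima at the two ends of the path.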